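Exam question: trace how the bonds at silicon change along this step from its reactant end to its product end, and state how high the barrier is.

The answer starts at the reactant end of the path, with the structures of the reaction as drawn: `Cc1ccc(/[CH:7]=[CH:2]/[CH2:8][SiH2:9]C)cc1>>Cc1ccc([C@@H:7]([SiH2:9]C)[CH:2]=[CH2:8])cc1`. The step drawn here, read from left to right, is a 1,3-silyl shift of an allylsilane. In the reactant `C[SiH2:9][CH2:8]/[CH:2]=[CH:7]/c1ccc(C)cc1`, Si9 carries a methyl group and two hydrogens and is bonded to C8, a methylene carbon. C8 is joined to C2, and C2 is double-bonded to C7, the carbon that bears the methyl-substituted benzene ring. In the product `[CH2:8]=[CH:2][C@H:7]([SiH2:9]C)c1ccc(C)cc1`, Si9 stands on C7, which also holds the ring and one hydrogen, while C2 and C8 make up a terminal vinyl group. Reading the two sides against each other gives the bonds in question: Si9-C7 forms and Si9-C8 breaks. In the drawing, C2-C7 also drops to a single bond and C8-C2 rises to a double bond. The benzene ring and the methyl group on Si9 keep their bonds in both drawings. So the carbon skeleton stays a chain of three atoms, C7, C2 and C8, and silicon moves from one end of it to the other.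

Now the path itself. Unless something else is named, an energy here is an electronic energy at B3LYP-D3(BJ)/def2-SVP in the gas phase, and a barrier is counted from the minimum at the reactant end of the path. Charges are IAO charges and bond orders are Wiberg bond orders in the IAO basis.

The atoms to watch are Si9, C7 and C8. At 2% of the stretch of the path in which the bonds change the electronic energy at B3LYP-D3(BJ)/def2-SVP in the gas phase is 22.7 kcal/mol above the minimum at the reactant end of the path, with Si9-C7 at 2.84 Å (bond order 0.03), Si9-C8 at 1.94 Å (0.80). Si9 is again the atom to look at, with its distances to C7 and C8. At 50% of that stretch the energy is 46.8 kcal/mol, with Si9-C7 at 2.40 Å (bond order 0.20), Si9-C8 at 2.38 Å (0.25). The point at 50% of that stretch is not the path's end: its energy stands 41.1 kcal/mol above the minimum at the product end of the path. The step carries a reaction energy of 5.7 kcal/mol in electronic energy between the minima at the two ends of the path at B3LYP-D3(BJ)/def2-SVP in the gas phase.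

Where does the transition state lie? The transition state lies at 54% of the stretch of the path in which the bonds change. How high does it stand? The calculation gives a barrier in electronic energy above the minimum at the reactant end of the path at B3LYP-D3(BJ)/def2-SVP in the gas phase that comes to 47.1 kcal/mol. Beside it stands a barrier in electronic energy above the minimum at the reactant end of the path at ωB97M-V/def2-TZVP//B3LYP-D3(BJ)/def2-SVP in the gas phase that comes to 46.4 kcal/mol.

Do Si9-C8 and Si9-C7 change together or one after the other? Along the path Si9-C8 changes before Si9-C7. Si9-C8 is half changed at 35% of the stretch of the path in which the bonds change, and Si9-C7 is half changed at 68% of that stretch. The path runs in one stage.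

How far have the two bonds come at the transition state? The two forming and breaking bonds have made 53% of their change in bond order at the transition state, on average: by that measure (under 40% early, over 60% late) it is central; where it lies on the way, in per cent of the stretch, is another measure.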